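`C[C@@H](C1CC1)[CH:6]=[O+:2][BH3-:3]`

Two bonds are at stake in this case: H3-C6 has to form and B3-H3 has to break, in the step `C[C@@H](C1CC1)[CH:6]=[O+:2][BH3-:3]>>C[C@@H](C1CC1)[CH2:6][O:2][BH2:3]`. As drawn, from left to right, this step is a hydride shift from boron to carbon in the Lewis adduct of a borane and a carbonyl compound.

Reading the drawing from left to right, the reactant has boron atom B3 bound to O2, and O2 is joined to C6 by a double bond. B3 carries three hydrogens, H3 among them, and C6 carries one. O2 bears a positive formal charge and B3 a negative one. On the right, C6 carries two hydrogens, the former H3 being the new one, B3 carries two, and both formal charges are gone. C6-O2 drops to a single bond. The stereocentre carries a methyl group and a three-membered ring, and neither of these takes part in a bond drawn as changing. The discussion stays with this single step of this single molecule, and it follows the path from the reactant end toward the product end. Positions along that path are given in per cent of the stretch in which the bonds change.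

Two things are open from the drawing alone: how high the path climbs, and where on it the transition state stands. Throughout, energies are given in electronic energy at B3LYP-D3(BJ)/def2-SVP in the gas phase, unless something else is named, and a barrier is counted from the minimum at the reactant end of the path. Likewise, bond orders are Wiberg bond orders in the IAO basis and charges are IAO charges.

How high is the barrier that H3 has to cross on its way from B3 to C6? The calculation gives a barrier in electronic energy above the minimum at the reactant end of the path at B3LYP-D3(BJ)/def2-SVP in the gas phase that comes to 15.4 kcal/mol. Beside it stands a barrier in electronic energy above the minimum at the reactant end of the path at ωB97M-V/def2-TZVP//B3LYP-D3(BJ)/def2-SVP in the gas phase that comes to 13.9 kcal/mol.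

Where does the transition state lie? The transition state lies at 4% of the stretch of the path in which the bonds change.

How far have the bonds changed at that saddle point? The two forming and breaking bonds have made 7% of their change in bond order at the transition state, on average: by that measure (under 40% early, over 60% late) it is early; where it lies on the way, in per cent of the stretch, is another measure. The path runs in one stage.

Two points of the stretch serve to follow H3 along this path. For H3 and its two neighbours, C6 and B3, at 2% of the stretch of the path in which the bonds change the electronic energy at B3LYP-D3(BJ)/def2-SVP in the gas phase is 15.5 kcal/mol above the minimum at the reactant end of the path, with H3-C6 at 2.11 Å (bond order 0.06), B3-H3 at 1.24 Å (0.88).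

What do H3-C6 and B3-H3 look like toward the close of the stretch? At 99% of that stretch the energy is -13.5 kcal/mol, with H3-C6 at 1.12 Å (bond order 0.88), B3-H3 at 2.01 Å (0.04).

At 99% of that stretch the path is not yet at its end: the energy there lies 23.7 kcal/mol above the minimum at the product end of the path. The step as a whole carries a -37.2 kcal/mol reaction energy in electronic energy between the minima at the two ends of the path at B3LYP-D3(BJ)/def2-SVP in the gas phase.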